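Start at the board with the reaction as drawn: `C[CH:3]=[CH2:1].O[CH2:7][CH:4](O)[OH:8]>>O[CH:4]=[O:8].C[CH:3]([CH3:1])[CH2:7]O`. Which groups sit on the reacting atoms? C3 carries a methyl group and one hydrogen, C1 is a methylene end, C7 carries a hydroxyl group, and C4 carries a hydroxyl group as well as O8, the oxygen of a further hydroxyl group, with H8 on it. The bonds that change in this step: a carbon-carbon bond forms, a carbon-hydrogen bond forms, a carbon-carbon bond breaks, a hydrogen-oxygen bond breaks, a carbon-oxygen single bond becomes a double bond and a carbon-carbon double bond becomes a single bond; the members of its class, steps that start from two molecules, drawn from a public data set and recomputed here, share this pattern. The sorting looks at the changing bonds and at which of them share an atom, at nothing beyond in the molecules; the members hold up to 10 non-hydrogen atoms. What are these two molecules? The alkene is propene, with its double bond between C3 and C1. Its partner is a triol, a chain of two carbons, C7 and C4, where C7 also bears two hydrogens and C4 one. Which bonds change, then, and between which atoms? In the triol, C4-C7 breaks and O8-H8 breaks. On the propene side, C7-C3 forms, H8-C1 forms, and C3-C1 drops to a single bond. C4-O8 rises to a double bond. At the saddle point the reacting atoms H8, O8, C4, C7, C3 and C1 form a ring of six atoms. What is new in the products? C4 now stands in formic acid, with its double bond to O8. C1 is now a methyl group, and C3 bears two methyl groups, its hydrogen and the new link to C7, in a branched alcohol of four carbons. In this class two molecules meet at the saddle point; level, geometries and harmonic frequencies: B3LYP-D3(BJ)/def2-SVP; ideal gases, 298.15 K, 1 atm each; barriers count from the separated molecules. Three terms lead from the electronic barrier to the free energy of activation: zero-point energy, thermal enthalpy, and minus the temperature times the entropy, each as a change. This step's barrier is 70.1 kcal/mol in electronic energy and 79.1 kcal/mol in free energy: a correction of +9.0 kcal/mol. The entropy term alone comes to +12.2 kcal/mol: at the saddle point two molecules move as one unit, and free motion has turned into vibration. 67 steps of the class are counted: their median correction is +9.3 kcal/mol, and four of five run from +7.6 kcal/mol to +10.8 kcal/mol; this step's correction lies inside that range. To estimate a further step of this class, add 9.3 kcal/mol to its electronic barrier and expect to be within 1.7 kcal/mol, as for at least four in five counted steps. On this step the rule predicts 79.4 kcal/mol, the calculation finds 79.1 kcal/mol, 0.3 kcal/mol away, inside the margin. B3LYP-D3(BJ)/def2-SVP puts this step's electronic barrier too low: on the same geometries ωB97M-V/def2-TZVP gives 83.8 kcal/mol.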